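`COC(=O)[C@@:8]12[C@H](c3ccsc3)C[C@@H:6]([CH:9]=[CH:4]1)[O:7][C:1]2=O`

A: Look at the reactant first. C8 carries the ester group and the lactone carbonyl carbon C1, and the ring carbon next to C8 carries the thienyl group. C6 carries the lactone oxygen O7, and the alkene carbons C4 and C9 link C8 to C6. Written out, the step is `COC(=O)[C@@:8]12[C@H](c3ccsc3)C[C@@H:6]([CH:9]=[CH:4]1)[O:7][C:1]2=O>>COC(=O)[C:8]1=[CH:4][CH:9]=[CH:6]C[C@H]1c1ccsc1.O=[C:1]=[O:7]`.

B: Which bonds go?

A: C8-C1 and C6-O7 break, so C1 and O7 leave as `O=C=O` and the ring stays behind as `COC(=O)[C:8]1=[CH:4][CH:9]=[CH:6]C[C@H]1c1ccsc1`. In the drawing, C8-C4, C9-C6 and C1-O7 each rise to a double bond, and C4-C9 drops to a single bond. The step drawn here, read from left to right, is a retro-Diels-Alder loss of carbon dioxide from the bicyclic adduct of a 2-pyrone and an alkene.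

B: What would one expect from the structures alone?

A: The forecaster reasoned that both bonds would cleave through a single cyclic transition state, so the path should run in one stage with no intermediate. It argued that C6-O7 would be the weaker and more polarized bond, and that the alkene C4-C9 would assist its lengthening. It thought carbonyl groups on both ends would make C8-C1 reluctant to break, so C6-O7 should change before C8-C1. The transition state should stand roughly midway, with the carbon-oxygen bond largely broken and the carbon-carbon bond only partly so. The forecaster reasoned that the conjugated diene forming would lower the barrier, while breaking two bonds at once should keep it up.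

B: Then to the calculation. What are its terms?

A: What follows is electronic energy at B3LYP-D3(BJ)/def2-SVP in the gas phase, with each barrier counted from the minimum at the reactant end of the path, wherever nothing else is named. By bond order is meant the Wiberg bond order in the IAO basis, by charge the IAO charge.

B: Take C8-C1 and C6-O7 near the top of the climb. Where do they stand?

A: At 49% of the stretch of the path in which the bonds change, the electronic energy at B3LYP-D3(BJ)/def2-SVP in the gas phase is 29.3 kcal/mol above the minimum at the reactant end of the path, with C8-C1 at 1.80 Å (bond order 0.58), C6-O7 at 2.14 Å (0.30).

B: Where does the transition state lie?

A: The transition state is reached at 51% of the stretch of the path in which the bonds change. The blind forecast that the transition state would be central holds: the two breaking bonds have made 54% of their change in bond order at the transition state, on average: by that measure (under 40% early, over 60% late) it is central; where it lies on the way, in per cent of the stretch, is another measure.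

B: Do the two bonds change together or one after the other?

A: The blind forecast that C6-O7 would change before C8-C1 along the path holds: along the path C6-O7 changes before C8-C1. C6-O7 reaches half of its change at 38% of the stretch of the path in which the bonds change, and C8-C1 reaches half of its change at 58% of that stretch. As for the course of the whole path, the blind forecast that the path would run in one stage holds: along the path the bonds change in one stage.

B: How high is the top?

A: The climb comes out as a 36.6 kcal/mol barrier in electronic energy above the minimum at the reactant end of the path at ωB97M-V/def2-TZVP//B3LYP-D3(BJ)/def2-SVP in the gas phase. Beside it stands a 29.4 kcal/mol barrier in electronic energy above the minimum at the reactant end of the path at B3LYP-D3(BJ)/def2-SVP in the gas phase. The blind forecast of 30.0 kcal/mol for the barrier in electronic energy above the minimum at the reactant end of the path at B3LYP-D3(BJ)/def2-SVP in the gas phase came out 0.6 kcal/mol too high, which counts as a hit.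

B: And C8-C1 and C6-O7 on the way down?

A: At 97% of the stretch of the path in which the bonds change, the electronic energy at B3LYP-D3(BJ)/def2-SVP in the gas phase is 8.1 kcal/mol above the minimum at the reactant end of the path, with C8-C1 at 2.38 Å (bond order 0.08), C6-O7 at 2.47 Å (0.02). From the point at 97% of that stretch the energy has 22.7 kcal/mol yet to fall to the minimum at the product end of the path. The calculation gives a reaction energy of -14.6 kcal/mol in electronic energy between the minima at the two ends of the path at B3LYP-D3(BJ)/def2-SVP in the gas phase.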